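`CC[CH:8]=[N+:5]=[N-:6].CN(C)C(=O)C[C:3]#[CH:2]`

Start with a ring of five atoms, the one in which the bonds change: C8, N5 and N6 on one side, C3 and C2 on the other. Here is the step as drawn, so that you can find each of them yourself: `CC[CH:8]=[N+:5]=[N-:6].CN(C)C(=O)C[C:3]#[CH:2]>>CC[C@H:8]1[N:5]=[N:6][CH:2]=[C:3]1CC(=O)N(C)C`. As drawn, from left to right, this step is a 1,3-dipolar cycloaddition of a diazo compound to an alkyne.

Now read the two molecules on the left. The first is a chain of three atoms, with C8 at one end, N5 in the middle carrying the formal plus charge, and N6 at the other end carrying the formal minus charge. C8 bears an ethyl group and one hydrogen. In the second molecule, C2 bears a hydrogen, and C3 bears a methylene group, which in turn carries the dimethylamide group.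

Next, read the labels across the arrow. Two bonds form, C8-C3 and N6-C2, and you can see that these two close the ring. C8-N5 drops to a single bond. C3-C2, drawn triple on the left, is drawn double on the right. In the ring as drawn, C8 keeps its ethyl group and its hydrogen, and C3 keeps the side chain with the dimethylamide group.

You need two conventions for what comes next. For this walk along the path, energies are given in electronic energy at B3LYP-D3(BJ)/def2-SVP in the gas phase and a barrier is counted from the complex of the two partners, unless something else is named. In the same way, by bond order is meant the Wiberg bond order in the IAO basis, by charge the IAO charge.

Now put your eye on C8-C3 and N6-C2. How long are they, and where does the energy stand? In the calculation, 1% into the stretch of the path in which the bonds change, the electronic energy at B3LYP-D3(BJ)/def2-SVP in the gas phase stands at 10.7 kcal/mol above the complex of the two partners; C8-C3 is 2.66 Å long (bond order 0.06), N6-C2 is 2.63 Å long (0.05).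

With C8-C3 and N6-C2 still in view, where does the transition state lie? On the computed path, the transition state is reached at 32% of the stretch of the path in which the bonds change. For C8-C3 and N6-C2, is that transition state early or late? At the transition state the two forming bonds stand, on average, at 26% of their change in bond order; under 40% counts as early and over 60% as late, so it is early; the per cent of the stretch measures something else, the place on the way. The path runs in one stage.

And for the atoms of C8-C3 and N6-C2, how high is the transition state? The calculation gives a barrier of 18.5 kcal/mol at B3LYP-D3(BJ)/def2-SVP in the gas phase, in electronic energy, above the complex of the two partners. Right beside it stands a barrier of 20.5 kcal/mol at ωB97M-V/def2-TZVP//B3LYP-D3(BJ)/def2-SVP in the gas phase, in electronic energy, above the complex of the two partners.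

Back to C8-C3 and N6-C2: 32% into the stretch of the path in which the bonds change, the electronic energy at B3LYP-D3(BJ)/def2-SVP in the gas phase stands at 18.5 kcal/mol above the complex of the two partners; C8-C3 is 2.27 Å long (bond order 0.30), N6-C2 is 2.32 Å long (0.26). From the point at 32% of that stretch the energy has 67.3 kcal/mol yet to fall to the minimum at the product end of the path. For the step as a whole, the calculation gives a -48.8 kcal/mol reaction energy at B3LYP-D3(BJ)/def2-SVP in the gas phase, in electronic energy, between the minima at the two ends of the path.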